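`C[CH:3](N)[C:6](C)(C)[NH:8]O`

Student: How high is the barrier of this step, and in what order do its bonds move?

Tutor: Let us start with what the drawing shows. C3 bears a methyl group, an amino group and H3. Its neighbour C6 bears two methyl groups and the nitrogen N8, which carries a hydroxyl group and one hydrogen. The step as drawn is `C[CH:3](N)[C:6](C)(C)[NH:8]O>>C[C:3](N)([NH:8]O)[CH:6](C)C`.

C6-H3 forms and C3-N8 forms; C3-H3 breaks and C6-N8 breaks. H3 and N8 trade places between the two carbons, and the reacting atoms form a ring of four atoms at the transition state.

From the structures alone, one would expect a costly step. The forecaster reasoned that both groups must bridge the carbon-carbon bond at the same time with no intermediate. It expected the amino lone pair on C3 and the two methyl groups on C6 to ease that cost, but it thought the step would stay costly. The forecaster reasoned that the small hydrogen should bridge readily. It expected C6-H3 to form before C6-N8 gave way, with the heavier nitrogen moving later. That should give a path in two stages around one saddle point, hydrogen transfer and then nitrogen transfer. The forecaster assumed that the two ends of the reaction would roughly balance in stability, and it concluded that the transition state should sit near the middle of the path.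

Now let us walk the path from the reactant end. What follows is electronic energy at B3LYP-D3(BJ)/def2-SVP in the gas phase wherever nothing else is named, with each barrier counted from the minimum at the reactant end of the path. The bond orders are of Wiberg's kind, in the IAO basis. Watch C3 and C6 with their partners the former H3 and N8: in the calculation, at 1% of the stretch of the path in which the bonds change the electronic energy at B3LYP-D3(BJ)/def2-SVP in the gas phase is 33.8 kcal/mol above the minimum at the reactant end of the path, with C6-H3 at 2.06 Å (bond order 0.00), C3-N8 at 2.77 Å (0.01), C3-H3 at 1.12 Å (0.90), C6-N8 at 1.93 Å (0.80).

Where does the transition state lie? The transition state lies at 32% of the stretch of the path in which the bonds change. Take the same four bonds there, on C3 and C6: at 32% of the stretch of the path in which the bonds change the electronic energy at B3LYP-D3(BJ)/def2-SVP in the gas phase is 93.5 kcal/mol above the minimum at the reactant end of the path, with C6-H3 at 1.50 Å (bond order 0.39), C3-N8 at 2.68 Å (0.03), C3-H3 at 1.65 Å (0.25), C6-N8 at 2.32 Å (0.23).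

At 32% of that stretch the path is not yet at its end: the energy there lies 95.9 kcal/mol above the minimum at the product end of the path. The step has a reaction energy in electronic energy between the minima at the two ends of the path at B3LYP-D3(BJ)/def2-SVP in the gas phase that comes to -2.4 kcal/mol.

How high is the saddle point? The calculation gives a barrier in electronic energy above the minimum at the reactant end of the path at ωB97M-V/def2-TZVP//B3LYP-D3(BJ)/def2-SVP in the gas phase that comes to 99.2 kcal/mol. The path itself has a barrier in electronic energy above the minimum at the reactant end of the path at B3LYP-D3(BJ)/def2-SVP in the gas phase that comes to 93.5 kcal/mol. The blind forecast of 54.0 kcal/mol for the barrier in electronic energy above the minimum at the reactant end of the path at B3LYP-D3(BJ)/def2-SVP in the gas phase lies 39.5 kcal/mol under the calculated value.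

Do the bonds change together or one after the other? Along the path C3-N8 lags behind C6-N8. C6-N8 is half changed at 23% of the stretch of the path in which the bonds change, and C3-N8 is half changed at 63% of that stretch. On the sequence at C6, the blind forecast that C6-H3 would change before C6-N8 along the path has the numbers leaning against it: they put C6-N8 ahead, though not by enough on every measure for a firm call. The forecast that the path would run in two stages does not hold: along the path the bonds change in one stage. For the place of the saddle point, the blind forecast that the transition state would be central holds: judged by how far the bond changes have come at the transition state, 48% on average (under 40% early, over 60% late), the transition state is central; the per cent of the stretch says where it lies on the way, which is another measure.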